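The reactant end of the path holds an allyl sulfilimine, and the whole change is drawn as `C[S@@:5]([CH2:4][C:2](Cl)=[CH2:6])=[N:1]C(=O)c1ccncc1>>C[S:5][N:1](C(=O)c1ccncc1)[CH2:6][C:2](Cl)=[CH2:4]`. The step drawn here, read from left to right, is a [2,3] rearrangement of an allyl sulfilimine to an N-allyl sulfenamide.

In the reactant, the sulfur S5 has three neighbours: a methyl group, the methylene carbon C4 and N1, to which it has a double bond. N1 in turn carries a carbonyl group, and the carbonyl carbon is joined to a pyridine ring. C4 is bonded to C2, and C2 bears the chlorine atom and a double bond to the methylene end C6. On the product side, N1 is bonded to S5, to the same carbonyl carbon and to C6, and the sulfur keeps its methyl group. The chlorine stays on C2, and C4 is now the methylene end of the double bond. Comparing the two sides, C6-N1 forms and C4-S5 breaks. In the drawing, C2-C4 rises to a double bond and C6-C2 drops to a single bond. The double bond from the sulfur to N1 appears as a single bond in the product.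

Two conventions come in for following these atoms along the path. The level is B3LYP-D3(BJ)/def2-SVP in the gas phase, the energies are given in electronic energy and a barrier is counted from the minimum at the reactant end of the path, unless something else is named. By bond order is meant the Wiberg bond order in the IAO basis. Keep C6 and N1 in view, and with them C4 and S5. 1% of the way along the stretch of the path in which the bonds change, the electronic energy at B3LYP-D3(BJ)/def2-SVP in the gas phase lies 10.6 kcal/mol above the minimum at the reactant end of the path; C6-N1 measures 2.93 Å (bond order 0.02), C4-S5 measures 1.96 Å (0.77).

Where does the transition state lie? The transition state is reached at 47% of the stretch of the path in which the bonds change. Look again at C6 and N1, and at C4 and S5: 47% of the way along the stretch of the path in which the bonds change, the electronic energy at B3LYP-D3(BJ)/def2-SVP in the gas phase lies 17.5 kcal/mol above the minimum at the reactant end of the path; C6-N1 measures 2.33 Å (bond order 0.25), C4-S5 measures 2.42 Å (0.40). From the point at 47% of that stretch the energy has 37.2 kcal/mol yet to fall to the minimum at the product end of the path. The step as a whole has a -19.7 kcal/mol reaction energy at B3LYP-D3(BJ)/def2-SVP in the gas phase, in electronic energy, between the minima at the two ends of the path.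

How high is the barrier? The calculation gives a 17.5 kcal/mol barrier at B3LYP-D3(BJ)/def2-SVP in the gas phase, in electronic energy, above the minimum at the reactant end of the path. Beside it stands a 27.9 kcal/mol barrier at ωB97M-V/def2-TZVP//B3LYP-D3(BJ)/def2-SVP in the gas phase, in electronic energy, above the minimum at the reactant end of the path. The path has a single stage.

How far have the bond changes come at the transition state? Judged by how far the bond changes have come at the transition state, 39% on average (under 40% early, over 60% late), the transition state is early; the per cent of the stretch says where it lies on the way, which is another measure.

Two bonds are at stake here, C6-N1 on the forming side and C4-S5 on the breaking side. Do they change together or one after the other? Along the path C6-N1 lags behind C4-S5. On the scale of the stretch, C4-S5 is half changed at 45% of the stretch of the path in which the bonds change, while C6-N1 is half changed at 66% of that stretch. The def2-SVP basis is too small for the bonds of oxidised sulfur. This step's reaction energy is better taken from ωB97M-V/def2-TZVP, which on the same geometries gives -13.0 kcal/mol.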